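The step, with its reacting atoms labelled, is `CC(=O)OCc1cc[c:7](-[c:8]2[n:6][o:5][c:2](=O)[o:9]2)cc1>>CC(=O)OCc1cc[c:7]([N:6]=[C:8]=[O:9])cc1.O=[C:2]=[O:5]`. As drawn, from left to right, this step is a loss of carbon dioxide from a dioxazolone to an isocyanate (the Lossen type).

The reactant `CC(=O)OCc1cc[c:7](-[c:8]2[n:6][o:5][c:2](=O)[o:9]2)cc1` has a benzene ring with two groups in para relation: at C7 the dioxazolone ring, joined through C8, and at the opposite carbon a methylene group that carries the oxygen of an acetate ester. The two ring carbons next to C7 each bear a hydrogen and no further group. The dioxazolone ring has five members: C8, N6, O5, C2 and O9. C8 has three neighbours: C7 outside the ring, N6 by a double bond and O9 by a single bond. N6 has no hydrogen and no group of its own; its second neighbour is O5. C2 is a carbonyl carbon, with an oxygen outside the ring bound by a double bond and with single bonds to O5 and O9.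

On the product side stand two molecules. One is `CC(=O)OCc1cc[c:7]([N:6]=[C:8]=[O:9])cc1`, an aryl isocyanate in which C7 is bonded to N6, N6 doubly to C8, and C8 doubly to O9. The other is `O=[C:2]=[O:5]`, carbon dioxide, made up of C2, O5 and the carbonyl oxygen of the reactant's ring.

One bond is new: C7-N6 forms, joining the benzene ring to nitrogen. Three bonds are gone: C7-C8 breaks, N6-O5 breaks and C2-O9 breaks. O5-C2 rises to a double bond, and C8-O9 rises to a double bond.

Both levels are run on one set of geometries, from B3LYP-D3(BJ)/def2-SVP; reaction energies are differences between the separate, relaxed molecules of the two sides; the energies are electronic, in the gas phase. At B3LYP-D3(BJ)/def2-SVP this step's reaction energy is -41.2 kcal/mol; at B3LYP-D3(BJ)/def2-TZVP it is -45.0 kcal/mol: the reaction energy shifts by -3.8 kcal/mol. Over 256 counted steps of this class, the median shift is -3.9 kcal/mol and eight of ten fall between -4.5 kcal/mol and -3.5 kcal/mol; among those counted, this step lies inside that span. For a further step in this class, the estimate of the reaction energy at B3LYP-D3(BJ)/def2-TZVP is the value at B3LYP-D3(BJ)/def2-SVP less 3.9 kcal/mol, usually to within 0.6 kcal/mol, as far as that span reaches from the median; what the margin covers is the shift's spread among the counted steps, not the error of either level. This step by the rule: -41.2 kcal/mol less 3.9 kcal/mol comes to -45.1 kcal/mol; the calculation at B3LYP-D3(BJ)/def2-TZVP has -45.0 kcal/mol; the two values lie 0.1 kcal/mol apart, inside the margin.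

How often such an estimate holds was counted on some computed cases of the class; for further cases it may hold less often.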